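Start with the groups on the ring. The reaction as drawn is `C[C:5]1=[C:6](c2cccc(Cl)c2)[CH2:3][C:2](=O)[O:4][CH2:9]1>>C[C:5]([C:6](c1cccc(Cl)c1)=[CH2:3])=[CH2:9].O=[C:2]=[O:4]`. The reactant is a six-membered ring. Going around it, the ring atoms are C5, C6, C3, C2, O4 and C9. C5 carries a methyl group and C6 carries a chlorophenyl group, and these two carbons share the ring double bond. C3 and C9 are the ring methylene carbons, one on each side of that double bond. C3 is joined to the carbonyl carbon C2, and C9 is joined to the ring oxygen O4. Neither the methyl group nor the chlorophenyl group stands on a breaking bond.

As drawn, from left to right, this step is a retro-hetero-Diels-Alder loss of carbon dioxide from a 3,6-dihydro-2-pyranone to a diene.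

The drawing shows that C3-C2 and C9-O4 break. C5-C6 drops to a single bond. C3-C6 rises to a double bond, and so does C5-C9. O4-C2 rises to a double bond in the carbon dioxide that leaves.

The forecaster pictured electrons moving around the ring in one cyclic shift. The forecaster reasoned that both bonds must stretch at once while the leaving fragment bends toward a straight line. It thought the barrier would stay below that of a homolytic cleavage. The forecaster expected the methyl and aryl groups to ease the climb only slightly, since neither stands on a breaking bond. For the energy of the whole step, the forecaster argued that a new double bond in the diene and the second double bond of carbon dioxide would repay the broken bonds. The forecaster expected conjugation of the diene with the aryl ring to add further gain. Loss of the ring was thought to relieve some tension. The forecaster concluded that the step should be mildly downhill in electronic energy.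

How high is the climb? Here, energies are given in electronic energy at ωB97M-V/def2-TZVP//B3LYP-D3(BJ)/def2-SVP in the gas phase, unless something else is named, and a barrier is counted from the reactant at its lowest located minimum. On that count the calculation arrives at a barrier in electronic energy above the reactant at its lowest located minimum at ωB97M-V/def2-TZVP//B3LYP-D3(BJ)/def2-SVP in the gas phase that comes to 44.4 kcal/mol. The blind forecast of 36.0 kcal/mol for the barrier in electronic energy above the reactant at its lowest located minimum at ωB97M-V/def2-TZVP//B3LYP-D3(BJ)/def2-SVP in the gas phase was 8.4 kcal/mol too low.

The minimum at the reactant end of the path is a starting point of its own, and from there the count is a barrier in electronic energy above the minimum at the reactant end of the path at ωB97M-V/def2-TZVP//B3LYP-D3(BJ)/def2-SVP in the gas phase that comes to 44.3 kcal/mol.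

Now keep the structures and swap the method. Keeping the structures of the saddle point and of the minima on both sides as B3LYP-D3(BJ)/def2-SVP gave them, the barrier in electronic energy above the reactant at its lowest located minimum in the gas phase is 38.3 kcal/mol at B3LYP-D3(BJ)/def2-SVP, 38.6 kcal/mol at B3LYP/6-31G(d), 37.0 kcal/mol at B3LYP-D3(BJ)/6-31G(d), 46.5 kcal/mol at ωB97X-D/def2-SVP and 44.4 kcal/mol at ωB97M-V/def2-TZVP. Taking the swaps one at a time, in electronic energy in the gas phase, the change from B3LYP-D3(BJ)/def2-SVP to B3LYP/6-31G(d)//B3LYP-D3(BJ)/def2-SVP moves the barrier, counted from the reactant at its lowest located minimum, by 0.2 kcal/mol, which counts as about the same. Next, in electronic energy in the gas phase, the change from B3LYP-D3(BJ)/def2-SVP to B3LYP-D3(BJ)/6-31G(d)//B3LYP-D3(BJ)/def2-SVP lowers the barrier, counted from the reactant at its lowest located minimum, by 1.4 kcal/mol. Last, in electronic energy in the gas phase, the change from B3LYP-D3(BJ)/def2-SVP to ωB97X-D/def2-SVP//B3LYP-D3(BJ)/def2-SVP raises the barrier, counted from the reactant at its lowest located minimum, by 8.1 kcal/mol.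

That leaves where the step leads. The path ends with a reaction energy of 0.2 kcal/mol in electronic energy between the minima at the two ends of the path at ωB97M-V/def2-TZVP//B3LYP-D3(BJ)/def2-SVP in the gas phase. The same two ends also show a reaction energy of -0.3 kcal/mol in electronic energy between the minima at the two ends of the path at B3LYP-D3(BJ)/def2-SVP in the gas phase. The step closes with a reaction energy of 2.8 kcal/mol in electronic energy between the separate, relaxed molecules of the two sides at ωB97M-V/def2-TZVP//B3LYP-D3(BJ)/def2-SVP in the gas phase. The blind forecast of -6.0 kcal/mol for the reaction energy in electronic energy between the separate, relaxed molecules of the two sides at ωB97M-V/def2-TZVP//B3LYP-D3(BJ)/def2-SVP in the gas phase was 8.8 kcal/mol too low.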